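Question: for the reaction `C([CH:9]=[CH2:2])Oc1c(OCC)cc2[C@@H]3CC[C@]4(C)[C@H](CC[C@@H]4[C@H]3CC(Cc2[c:8]1)=O)O>>C1c2c(cc(c3[c:8]2[CH2:2][CH:9]CO3)OCC)[C@@H]2CC[C@@]3([C@@H](O)CC[C@@H]3[C@H]2CC1=O)C`, which bonds change, what does the transition state look like, and how large is the barrier?

C8 is a ring carbon of the benzene ring, and it carries the radical centre and no hydrogen. One neighbour of C8 bears the oxygen of the allyloxy group, and the other neighbour bears the methylene group next to the ketone. The ring carbon beyond the allyloxy oxygen's carbon bears an ethoxy group. From that oxygen, one methylene group links to C9, and C9 is double-bonded to the terminal methylene carbon C2. C9 bears one hydrogen and C2 bears two.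

What happens here is an attack of an aryl radical on an allyl group that makes a six-membered ring.

Which of the two alkene carbons meets C8? As drawn, C2 does: C2-C8 forms, C2-C9 becomes single, and the product carries its radical centre on C9. No bond breaks outright.

How far apart are C2 and C8 at the saddle, and how has the alkene bond changed there? The optimised saddle point shows a C2-C8 separation of 2.32 Å at the saddle and C2-C9 at 1.34 Å at the saddle point. The reactant has a C2-C9 length of 1.32 Å at the reactant end of the path. The product has C2-C9 of length 1.48 Å at the path's end and C2-C8 at 1.52 Å at the path's product end.

How large is the barrier, and where does the step finish in energy? For the energies, gas-phase free energy (low modes after Grimme, 298 K, 1 atm) is meant, measured from the path's first minimum. Both energies and geometries come from a neural network potential, OrbMol v2. The computation yields a 7.7 kcal/mol barrier. The same step carries a reaction energy of -35.2 kcal/mol between the path's two minima. A single starting conformer underlies the barrier. The potential aims to copy ωB97M-V/def2-TZVPD.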